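`COC[C:8](=[O:5])[CH2:6][B:4](OC)OC`

Notes to self on this step. Start with the ketone carbon C8. It carries O5 as its carbonyl oxygen, a methoxymethyl group on one side and the methylene carbon C6 on the other. C6 holds B4, and B4 holds two methoxy groups as well, three substituents on boron in all. So the left side reads as a chain, O5 to C8 to C6 to B4, with boron at one end and oxygen at the other.

The reaction as drawn is `COC[C:8](=[O:5])[CH2:6][B:4](OC)OC>>COC[C:8]([O:5][B:4](OC)OC)=[CH2:6]`. The step drawn here, read from left to right, is a 1,3-shift of boron from carbon to oxygen in an alpha-boryl ketone.

Comparing the two sides: B4-O5 forms and B4-C6 breaks. Inside the chain, C6-C8 rises to a double bond and C8-O5 drops to a single bond. On the right, C6 is a methylene end and B4 sits on O5, again with three substituents. The methoxymethyl group on C8 and both methoxy groups on B4 stand unchanged on both sides.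

Everything from here on runs along the computed path, from the reactant end to the product end, with B4 as the atom to watch and C6 and O5 as its two contacts. For these notes, what follows is electronic energy at B3LYP-D3(BJ)/def2-SVP in the gas phase wherever nothing else is named, with each barrier counted from the minimum at the reactant end of the path. Also, bond orders are Wiberg bond orders in the IAO basis.

Watching B4 against O5 and C6, 26% into the stretch of the path in which the bonds change, the electronic energy at B3LYP-D3(BJ)/def2-SVP in the gas phase stands at 26.9 kcal/mol above the minimum at the reactant end of the path; B4-O5 is 1.76 Å long (bond order 0.43), B4-C6 is 1.73 Å long (0.73).

Where does the transition state lie? The transition state comes at 36% of the stretch of the path in which the bonds change.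

How long are B4-O5 and B4-C6 at that point, and what are their bond orders? 36% into the stretch of the path in which the bonds change, the electronic energy at B3LYP-D3(BJ)/def2-SVP in the gas phase stands at 30.4 kcal/mol above the minimum at the reactant end of the path; B4-O5 is 1.61 Å long (bond order 0.62), B4-C6 is 1.86 Å long (0.52).

What barrier does the step carry? The calculation finds a barrier in electronic energy above the minimum at the reactant end of the path at B3LYP-D3(BJ)/def2-SVP in the gas phase that comes to 30.4 kcal/mol. Beside it stands a barrier in electronic energy above the minimum at the reactant end of the path at ωB97M-V/def2-TZVP//B3LYP-D3(BJ)/def2-SVP in the gas phase that comes to 27.4 kcal/mol.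

How far have B4-O5 and B4-C6 changed at the transition state? The two forming and breaking bonds have made 51% of their change in bond order at the transition state, on average: by that measure (under 40% early, over 60% late) it is central; where it lies on the way, in per cent of the stretch, is another measure. Along the path the bonds change in one stage.

Now B4 again, with C6 and O5: 75% into the stretch of the path in which the bonds change, the electronic energy at B3LYP-D3(BJ)/def2-SVP in the gas phase stands at 8.0 kcal/mol above the minimum at the reactant end of the path; B4-O5 is 1.40 Å long (bond order 0.94), B4-C6 is 2.54 Å long (0.04). At 75% of that stretch the path is not yet at its end: the energy there lies 18.7 kcal/mol above the minimum at the product end of the path. The whole step carries a reaction energy of -10.7 kcal/mol in electronic energy between the minima at the two ends of the path at B3LYP-D3(BJ)/def2-SVP in the gas phase.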